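Which groups sit at the reacting atoms of `[N-:9]=[N+:3]=[O:1].CC(C)O[CH:6]=[CH2:4]>>CC(C)O[C@@H:6]1[O:1][N:3]=[N:9][CH2:4]1`? In the alkene, C6 carries an isopropoxy group through its oxygen and one hydrogen; C4, its double-bond partner, is a methylene end. In the other molecule, O1 and N9 stand at the two ends of a three-atom chain, with N3 in the middle bearing a formal positive charge and N9 a formal negative one.

The step drawn here, read from left to right, is a 1,3-dipolar cycloaddition of nitrous oxide to an alkene.

Which bonds change? O1-C6 and N9-C4 are the two new bonds. C6-C4 drops to a single bond, and O1-N3 drops to a single bond. At the saddle point the reacting atoms form a ring of five atoms.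

What does the product hold? `CC(C)O[C@H:6]1[CH2:4][N:9]=[N:3][O:1]1` is a neutral five-membered ring in which C6 now bears O1, the isopropoxy group and one hydrogen, and C4 is a methylene group bonded to N9.

Electronic energies in the gas phase, barriers from the separated molecules; both levels on geometries from B3LYP-D3(BJ)/def2-SVP. 20.2 kcal/mol at B3LYP-D3(BJ)/def2-SVP, 26.0 kcal/mol at ωB97M-V/def2-TZVP: this step's barrier moves by +5.8 kcal/mol between the two. The median move among 284 steps of its class computed alike is +5.4 kcal/mol; eight of ten moves range from +4.5 kcal/mol to +6.1 kcal/mol: this step lies inside that span. The class's median added to the barrier at B3LYP-D3(BJ)/def2-SVP estimates the barrier at ωB97M-V/def2-TZVP for a next step computed alike, 0.9 kcal/mol being the allowance: for eight of ten or more of the counted steps the allowance was enough. With nothing added this step's barriers at B3LYP-D3(BJ)/def2-SVP and at ωB97M-V/def2-TZVP lie 5.8 kcal/mol apart; the median puts the sum at 25.6 kcal/mol, a distance of 0.4 kcal/mol: within the allowance. This step belongs to the 284 steps counted.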